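Look at what stands on the reacting atoms in `C[C:5]1=[CH:7][CH:2]=[CH:8]C1.N#C[C:1]#[CH:3]>>C[C@:5]12C[C@H:8]([CH:2]=[CH:7]1)[CH:3]=[C:1]2C#N`. The ring molecule, `C[C:5]1=[CH:7][CH:2]=[CH:8]C1`, carries a methyl group on C5, and a methylene group links C5 to C8. The alkyne, `[CH:3]#[C:1]C#N`, carries a cyano group on C1 and a hydrogen on C3. As drawn, from left to right, this step is a Diels-Alder reaction with an alkyne as the dienophile.

Which atoms make up the diene? Walk round the ring: C5 is double-bonded to C7, C7 is single-bonded to C2, and C2 is double-bonded to C8. So C5, C7, C2 and C8 are the diene, with C5 and C8 as its ends. C7, C2 and C8 each bear one hydrogen, and the methylene carbon, the fifth ring atom, carries no label because none of its bonds changes. And what does the alkyne bring? It brings C1 and C3, joined by a triple bond.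

Which ends meet? The labels tell you: C5-C1 forms and C8-C3 forms. So the carbon with the methyl group meets the carbon with the cyano group, and the two hydrogen-bearing ends, C8 and C3, meet each other. Two bonds form and none breaks. Within the diene, C7-C2 rises to a double bond, while C5-C7 and C2-C8 each drop to a single bond. C1-C3, triple as drawn, is a double bond in the product, `C[C@]12C=C[C@H](C=C1C#N)C2`.

What is new there? The methylene group now bridges C5 and C8 in a bicyclic skeleton, and C5, still bearing its methyl group, has four carbon neighbours.

Electronic energies in the gas phase, barriers from the separated molecules; both levels on geometries from B3LYP-D3(BJ)/def2-SVP. +1.0 kcal/mol: by so much this step's barrier moves from M06-2X/def2-TZVP, 14.7 kcal/mol, to ωB97M-V/def2-TZVP, 15.7 kcal/mol. Its class, 78 steps computed alike, has a median of +0.1 kcal/mol for that change, with eight of ten from -0.5 kcal/mol to +0.7 kcal/mol: this step lies over the upper end of that span. The class's median move, +0.1 kcal/mol, is small: what counts on a next step of this class computed alike is the allowance: the barrier at M06-2X/def2-TZVP with the median added came within 0.6 kcal/mol of the barrier at ωB97M-V/def2-TZVP in eight of ten or more of these steps. For this step the sum did not come within the allowance: 14.8 kcal/mol, 0.9 kcal/mol from its barrier at ωB97M-V/def2-TZVP; taken as it is, the barrier at M06-2X/def2-TZVP misses that at ωB97M-V/def2-TZVP by 1.0 kcal/mol; this step is itself among the 78 steps counted.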